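`C[C:9](=[CH2:1])[C-:8](c1cccc(C#N)c1)[N+:7](C)=[CH2:6]>>C[C:9]1=[C:8](c2cccc(C#N)c2)[N:7](C)[CH2:6][CH2:1]1`

`CCC[C-:8]([C:9](C)=[CH2:1])[N+:7](C)=[CH2:6]>>CCC[C:8]1=[C:9](C)[CH2:1][CH2:6][N:7]1C`

As drawn, from left to right, either reaction is a 1,5-electrocyclisation of a C-vinyl azomethine ylide.

Same in both reactions: an open chain of five atoms, C1, C9, C8, N7 and C6, with a methylene carbon at each end. C1 is double-bonded to C9, which carries a methyl group; that is the vinyl part. C8 bears the formal negative charge and N7 the formal positive one. N7 also carries a methyl group and is double-bonded to C6. Each reactant is neutral overall, with its two formal charges on neighbouring atoms.

As drawn, one new bond forms, C6-C1, and it closes the ring. No bond breaks. C9-C1 drops to a single bond, N7-C6 drops to a single bond, and C8-C9 rises to a double bond. The product side has no formal charges.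

The one group that is changed stands on C8. The 3-cyanophenyl member has a 3-cyanophenyl group there, attached through a ring carbon, with the cyano group meta to that carbon. The propyl member has a straight propyl chain, attached through its terminal carbon. C8 is the middle atom of the chain, and its bond to C9 changes. C1 and C6 each lie two bonds away from it.

Each product is a neutral five-membered ring of C1, C6, N7, C8 and C9, with N7 keeping its methyl group. The ring double bond is C8-C9, with the methyl group on C9 and the changed group on C8, and C1 and C6 are the two ring methylene carbons, bonded to each other.

Both members' barriers are counted from the reactant at its lowest located minimum; a gap is called only where it is larger than 1.0 kcal/mol; the energies in both media rest on the geometries optimised in the gas phase; the kind of energy and the level stay the same throughout: electronic energy, at B3LYP-D3(BJ)/def2-SVP.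

In the gas phase the barrier is 11.6 kcal/mol for the 3-cyanophenyl member and 8.8 kcal/mol for the propyl member, a gap of 2.8 kcal/mol with the propyl member as the lower.

In a conductor-like polarizable continuum model of acetonitrile, the 3-cyanophenyl member has a barrier of 11.4 kcal/mol and the propyl member one of 7.8 kcal/mol: the propyl member has the lower barrier, by 3.6 kcal/mol.

The barriers move by -0.2 kcal/mol for the 3-cyanophenyl member and by -1.0 kcal/mol for the propyl member between the gas phase and the conductor-like model of acetonitrile; with its sign, as the propyl member's barrier less the 3-cyanophenyl member's, the gap reads -2.8 kcal/mol and then -3.6 kcal/mol: a move of 0.8 kcal/mol.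

With 169 pairs of 127 reactions of this class counted, a gap moves by 0.3 kcal/mol in the median where a barrier moves by 0.3 kcal/mol (sizes alone), and by 0.8 kcal/mol or less in eight pairs of ten; of the 86 pairs with a called gap in the gas phase the order is the same in the conductor-like model of acetonitrile for 67, the other way round for none and too close to call for 19; the class's count takes in this pair too.

As for a further pair of this class, the gap in the conductor-like model of acetonitrile is estimated as the gap in the gas phase, plus or minus 0.8 kcal/mol in eight cases of ten; a barrier's own median move, 0.3 kcal/mol, does not exceed a gap's 0.3 kcal/mol; what is counted is what the change of medium does to a pair's gap, not the error of the continuum model.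

With 0.8 kcal/mol, the move of this pair's gap lies within the allowance of 0.8 kcal/mol; the pair's order holds: the propyl member has the lower barrier in the gas phase and in the conductor-like model of acetonitrile.

How often such an estimate holds was counted on some computed cases of the class; for further cases it may hold less often.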